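The first reactant, `C/[N+:3]([CH2-:8])=[CH:2]/c1ccccc1`, carries three groups on the positively charged nitrogen N3: a methyl group, the methylene carbon C8 with its formal negative charge, and the carbon C2, drawn with a double bond to N3. C2 bears a phenyl ring and one hydrogen. The second reactant, `CC(=O)[C:6]#[CH:5]`, is an alkyne. Its terminal carbon C5 holds only a hydrogen, and its inner carbon C6 is attached to an acetyl group. In the product, `CC(=O)[C:6]1=[CH:5][C@@H:2](c2ccccc2)[N:3](C)[CH2:8]1`, the atoms C2, N3, C8, C6 and C5 make up a five-membered ring. The nitrogen is neutral there and keeps its methyl group, the phenyl ring still stands on C2, and the acetyl group still stands on C6.

Comparison of the drawings gives the changes. The bond C2-C5 forms, joining the phenyl-bearing carbon to the terminal alkyne carbon. The bond C8-C6 forms, joining the methylene carbon to the acetyl-bearing carbon. The bond C2-N3 drops to a single bond. The triple bond of the alkyne, C5-C6, is drawn as a double bond in the product. At the saddle point the reacting atoms form a ring of five atoms.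

Three questions are open. Where on the path does the transition state lie? How high is the barrier? Do the two new carbon-carbon bonds change as a pair, or one after the other?

Two conventions are needed for what comes next. Throughout, by bond order is meant the Wiberg bond order in the IAO basis. In addition, energies are given in electronic energy at B3LYP-D3(BJ)/def2-SVP in the gas phase, unless something else is named, and a barrier is counted from the complex of the two partners.

The walk along the path begins at the reactant end, and the quantities to look at there are the two carbon-carbon separations between the partners and the bond order across each gap. In the calculation, at 1% of the stretch of the path in which the bonds change the electronic energy at B3LYP-D3(BJ)/def2-SVP in the gas phase is 1.5 kcal/mol above the complex of the two partners, with C2-C5 at 2.61 Å (bond order 0.11), C8-C6 at 2.82 Å (0.06).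

The next thing to locate is the top of the energy profile. According to the computed path, the transition state lies at 18% of the stretch of the path in which the bonds change. The climb to that point is a barrier in electronic energy above the complex of the two partners at B3LYP-D3(BJ)/def2-SVP in the gas phase that comes to 2.9 kcal/mol. A single-point energy on the same geometries yields a barrier in electronic energy above the complex of the two partners at ωB97M-V/def2-TZVP//B3LYP-D3(BJ)/def2-SVP in the gas phase that comes to 3.0 kcal/mol.

Beyond the saddle point, the question of sequence can be taken up for the two new bonds. As for the sequence, along the path C2-C5 changes before C8-C6.

What remains is the product end, where the ring is closed and the two new bonds can be inspected again for length and bond order. In the optimised path, at 100% of the stretch of the path in which the bonds change the electronic energy at B3LYP-D3(BJ)/def2-SVP in the gas phase is 55.4 kcal/mol below the complex of the two partners, with C2-C5 at 1.55 Å (bond order 0.97), C8-C6 at 1.53 Å (0.95).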